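The drawing to start from is `O=C(c1cccc([C:5]#[N+:1][S-:2])c1)C(F)(F)F.CO[CH:8]=[CH2:9]>>CO[C@H:8]1[S:2][N:1]=[C:5](c2cccc(C(=O)C(F)(F)F)c2)[CH2:9]1`. On the left stands `O=C(c1cccc([C:5]#[N+:1][S-:2])c1)C(F)(F)F`: C5 is attached to an aryl ring and triple-bonded to N1, and N1 in turn carries S2. N1 bears the formal plus charge and S2 the formal minus. The reacting chain is therefore three atoms long, C5, N1 and S2, with the aryl ring on C5 and no other group on S2. The same aryl ring holds a trifluoroacetyl group meta to the ring carbon that carries C5: a ketone carbonyl with a trifluoromethyl group on it. This group keeps all its bonds as drawn on the product side.

The partner is `[CH2:9]=[CH:8]OC`, methyl vinyl ether. Its double bond joins C8, which bears the methoxy group and one hydrogen, to C9, a bare methylene end.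

Now the product, `CO[C@@H:8]1[CH2:9][C:5](c2cccc(C(=O)C(F)(F)F)c2)=[N:1][S:2]1`. Its new ring has five atoms: one sulfur, one nitrogen and three carbons. Walking round it gives S2, C8, C9, C5, N1 and back to S2. Two bonds form, C5-C9 and S2-C8, so each end of the three-atom chain takes one carbon of the double bond. C5 takes the methylene end, and S2 takes the carbon with the methoxy group. C5-N1 goes from triple to double, and C9-C8 drops to a single bond. N1 keeps the same two neighbours, C5 and S2, and the formal charges on N1 and S2 are gone in the product. S2 has one bond on the left of the drawing and two on the right. C8 ends up with four different groups: hydrogen, methoxy, S2 and C9.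

How high is the barrier to this step?

Energies are electronic, at B3LYP-D3(BJ)/def2-SVP; the barrier is counted from the complex of the two partners; each number in a solvent rests on single points at the gas-phase geometries and is set against the gas phase; 0.5 kcal/mol or less counts as about the same. In the calculation, the step has a barrier of 11.8 kcal/mol in the gas phase. Acetonitrile lowers the barrier by 0.2 kcal/mol in the conductor-like model and lowers it by 0.4 kcal/mol in SMD: both count as about the same as in the gas phase. Toluene lowers the barrier by 0.1 kcal/mol in the conductor-like model and lowers it by 0.2 kcal/mol in SMD: both count as about the same as in the gas phase. Between the two solvents in the conductor-like model the barrier differs by 0.1 kcal/mol, which counts as about the same. By charge is meant the IAO charge. As drawn, the labelled atoms are C5, N1 and S2 of the chain on the aryl ring and the vinyl carbons C8 and C9, where C5-C9 and S2-C8 form, C5-N1 goes from triple to double and C9-C8 drops to a single bond. The labelled atoms bear about as much charge, whatever its sign, at the transition state as at the reactant end of the path. Of every 100 steps computed alike whose labelled atoms bear about as much charge, signs aside, at the transition state, acetonitrile in the conductor-like model lowers the barrier in 46, leaves it about the same in 36 and raises it in 18: this step is one of the 36 with about the same barrier; in SMD acetonitrile leaves this step's barrier about the same.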